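What the forecaster could see: the structures, the bonds that change, the level, the medium and what was asked. It could not see a single number of the calculation. So everything in its reasoning has to come from the drawings, and these notes start there too.

Here is the step as drawn: `CC[C:8]#[N+:1][CH2-:5].C[Se][CH:7]=[CH2:2]>>CC[C:8]1=[N:1][CH2:5][CH2:2][C@@H:7]1[Se]C`. As drawn, from left to right, this step is a 1,3-dipolar cycloaddition of a nitrile ylide to an alkene. Partner A is `[CH2-:5][N+:1]#[C:8]CC`, which bears N1, C5 and C8, and partner B is `[CH2:2]=[CH:7][Se]C`, which bears C2 and C7.

Reading the drawing: partner A is an open chain with an ethyl group on C8, a triple bond from C8 to N1, the formal plus charge on N1, and the formal minus charge on the methylene end C5. Partner B has a methylselanyl group on C7, and C7 is double-bonded to the methylene end C2. Two bonds form, C8-C7 and C5-C2, and C7-C2 drops to a single bond while C8-N1 drops from a triple to a double bond. The product is a ring of five atoms, one of them nitrogen, with the ethyl group and the methylselanyl group still attached.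

Now the forecast. The forecaster reasoned that C5 would attack like a carbanion. It expected C2 to be the open target as the unsubstituted end of the alkene. C5-C2 should then be the shorter of the two forming bonds at the transition state. The forecaster thought that selenium would hinder C7. It also reasoned that selenium would push electron density toward C2 and, mistakenly, that this would leave C7 a poorer acceptor, when such a push makes C2 the poorer one. C8-C7 was therefore expected to be the longer of the two. On the energy, the forecaster judged the dipole to be very reactive toward alkenes. It reasoned that the selenium would make the alkene somewhat more electron rich and would push the barrier up a little against a nucleophilic dipole. It assumed that bending the linear dipole would supply the remaining cost. The forecaster concluded from its lengths and its barrier that the transition state would be early.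

Now the calculation, one item at a time. The path has a single stage. The saddle point on that path has a single imaginary frequency of 280i cm-1.

Geometry next, one forming bond at a time. Take C8-C7. The optimised structure has C8-C7 measuring 2.46 Å at the transition state. The forecast of 2.55 Å for C8-C7 came out 0.09 Å too long, which counts as a hit. Then the other new bond. The same structure has C5-C2 measuring 2.48 Å. The forecast of 2.20 Å for C5-C2 came out 0.28 Å too short. For scale, the finished ring has C8-C7 measuring 1.52 Å at the product end of the path and C5-C2 measuring 1.54 Å.

Lengths alone give no measure of how far each bond has come, so bond orders are the next thing to look at. By bond order is meant the Wiberg bond order in the IAO basis, by charge the IAO charge, at B3LYP-D3(BJ)/def2-SVP. The saddle point carries a C8-C7 bond order of 0.21 at the transition state and a C5-C2 bond order of 0.25. Two bonds present from the start stand at a C7-C2 bond order of 1.72 and a C5-N1 bond order of 1.44. Back to the new bonds, now scaled against their whole change: C8-C7 has made 19% of its change in bond order, and C5-C2 has made 23% of its change in bond order. On average the two forming bonds stand at 21% of their change in bond order. On where the saddle point lies along the path, the blind forecast that the transition state would be early holds: the saddle point is early. C5-C2 and C8-C7 are about equally far along at the transition state. The motion across the saddle point is the next thing to note. Of the stretching of the two forming bonds in the imaginary mode, C8-C7 makes up 26%. Of the stretching of the two forming bonds in the imaginary mode, C5-C2 makes up 74%.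

Which way do electrons move between the partners? The frontier orbitals are the place to begin. The gap from the HOMO of partner A to the LUMO of partner B at B3LYP-D3(BJ)/def2-SVP, 5.2 eV, is smaller than the gap from the HOMO of partner B to the LUMO of partner A at B3LYP-D3(BJ)/def2-SVP, 5.6 eV. On the charge side, partner A has given up 0.15 e of charge at the transition state, and partner B has taken up 0.15 e of charge at the transition state.

Last come the energies. Here the level is ωB97M-V/def2-TZVP//B3LYP-D3(BJ)/def2-SVP in the gas phase, energies are told in electronic energy and a barrier is measured from the separated molecules, save where something else is named. The two ends of the step are separated by a -79.5 kcal/mol reaction energy at ωB97M-V/def2-TZVP//B3LYP-D3(BJ)/def2-SVP in the gas phase, in electronic energy, between the separate, relaxed molecules of the two sides. Then the price of getting each partner into shape for the saddle point. The electronic distortion energy of partner B at B3LYP-D3(BJ)/def2-SVP in the gas phase, 6.2 kcal/mol, is smaller than that of partner A, 9.7 kcal/mol. Set against that cost stands an electronic interaction energy of -14.1 kcal/mol between the two distorted partners at the transition state at B3LYP-D3(BJ)/def2-SVP in the gas phase. For the step as a whole, the calculation gives a 4.1 kcal/mol barrier at ωB97M-V/def2-TZVP//B3LYP-D3(BJ)/def2-SVP in the gas phase, in electronic energy, above the separated molecules. The blind forecast of 8.0 kcal/mol for the barrier in electronic energy above the separated molecules at ωB97M-V/def2-TZVP//B3LYP-D3(BJ)/def2-SVP in the gas phase came out 3.9 kcal/mol too high.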